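The question is how the azide `COC(=O)C[N:1]=[N+:8]=[N-:9]` and the cyano compound `COC[C:3]#[N:5]` join into the ring of `COC[c:3]1[n:5][n:9][n:8][n:1]1CC(=O)OC`, and how high the barrier on that path is. Start with the reacting atoms and their neighbours. N1 is the azide nitrogen that carries the methylene group, and that methylene group leads on to the methyl ester. N8 is the central atom of the azide chain, with a formal positive charge, and N9 is its terminal atom, with a formal negative charge. In the other partner, C3 is the cyano carbon and carries a methoxymethyl group, while N5 is the cyano nitrogen, bonded to C3 alone. N1 and N9 are the two ends of the azide chain, and C3 and N5 are the two atoms of the cyano group.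

The step as drawn is `COC(=O)C[N:1]=[N+:8]=[N-:9].COC[C:3]#[N:5]>>COC[c:3]1[n:1](CC(=O)OC)[n:8][n:9][n:5]1`. As drawn, from left to right, this step is a 1,3-dipolar cycloaddition of an organic azide to a cyano group. Two bonds form, N1-C3 and N9-N5. The product is drawn with a five-membered ring holding one carbon and four nitrogens. The ring runs C3, N1, N8, N9, N5 and back to C3. The methylene group with its ester stays on N1, and the methoxymethyl group stays on C3. Nothing leaves: every atom of both reactants is found in the product. C3-N5, a triple bond in the reactant, is a ring bond in the product, and N8-N9 is a ring bond too.

To follow the path, two conventions come in. Here the level is B3LYP-D3(BJ)/def2-SVP in the gas phase, energies are told in electronic energy and a barrier is measured from the complex of the two partners, save where something else is named. The charges are IAO charges and the bond orders are of Wiberg's kind, in the IAO basis.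

The bonds to look at are N1-C3 and N9-N5. At 1% of the stretch of the path in which the bonds change, the electronic energy at B3LYP-D3(BJ)/def2-SVP in the gas phase is 11.3 kcal/mol above the complex of the two partners, with N1-C3 at 2.34 Å (bond order 0.08), N9-N5 at 2.52 Å (0.05).

How high is the barrier? Along this path the calculation finds a barrier that comes to 22.9 kcal/mol in electronic energy above the complex of the two partners at B3LYP-D3(BJ)/def2-SVP in the gas phase. Beside it stands a barrier that comes to 26.6 kcal/mol in electronic energy above the complex of the two partners at ωB97M-V/def2-TZVP//B3LYP-D3(BJ)/def2-SVP in the gas phase.

Where does the transition state lie? The transition state lies at 39% of the stretch of the path in which the bonds change.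

How far have the two forming bonds changed in bond order there? At the transition state the two forming bonds stand, on average, at 29% of their change in bond order; under 40% counts as early and over 60% as late, so it is early; the per cent of the stretch measures something else, the place on the way. The path has a single stage.

The bonds to read again are N1-C3 and N9-N5. At 99% of the stretch of the path in which the bonds change, the electronic energy at B3LYP-D3(BJ)/def2-SVP in the gas phase is 23.3 kcal/mol below the complex of the two partners, with N1-C3 at 1.38 Å (bond order 1.19), N9-N5 at 1.44 Å (1.19). From the point at 99% of that stretch the energy has 5.0 kcal/mol yet to fall to the minimum at the product end of the path. The step comes out with a -28.3 kcal/mol reaction energy in electronic energy between the minima at the two ends of the path at B3LYP-D3(BJ)/def2-SVP in the gas phase.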